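In `C[C@H:3]1[C:1](=O)[CH:8]=[C:7]1C1CCC1` the methyl group sits on C3, the saturated ring carbon bonded to the carbonyl carbon C1, and the cyclobutyl group sits on C7, which shares the ring double bond with C8. The ring holding the carbonyl group has four atoms. The drawn product is `C/[CH:3]=[C:7](\C1CCC1)[CH:8]=[C:1]=O`. The step drawn here, read from left to right, is an electrocyclic ring opening of a cyclobutenone to a vinylketene. C1-C3 has to break, and the drawing shows no new bond between atoms that start apart. In the same step C1-C8 rises to a double bond, C7-C3 rises to a double bond, and C8-C7 drops to a single bond. The carbonyl carbon C1 and the methyl-bearing carbon C3 are the two ends of the bond that has to go. Charges are IAO charges and bond orders are Wiberg bond orders in the IAO basis, at B3LYP-D3(BJ)/def2-SVP. How stretched is C1-C3 at the saddle point, how far have the ring bonds moved there, and does charge shift between C1 and C3 along the way? How high is the barrier, and where does the step end? The path starts with C1-C3 measuring 1.57 Å at the reactant end of the path. Its saddle point, with a single imaginary frequency of 569i cm-1, has C1-C3 measuring 2.10 Å at the transition state and a bond order of 0.43 for C1-C3. C1-C3 stands at 55% of its change in bond order. Around the ring stand a bond order of 1.35 for C1-C8, a bond order of 1.31 for C7-C3 and a bond order of 1.37 for C8-C7. This is a central transition state, and along the path the bonds change in one stage. The charges on the two ends start at 0.37 e on C1 at the reactant end of the path and -0.15 e on C3. Then come 0.38 e on C1 at the transition state and -0.21 e on C3. The level is ωB97M-V/def2-TZVP//B3LYP-D3(BJ)/def2-SVP in the gas phase and the energies are given in electronic energy, unless something else is named; a barrier is counted from the reactant at its lowest located minimum. The step faces a barrier above the reactant at its lowest located minimum, in electronic energy at ωB97M-V/def2-TZVP//B3LYP-D3(BJ)/def2-SVP in the gas phase that comes to 28.8 kcal/mol. It ends with a 3.1 kcal/mol reaction energy between the reactant and the product, each at its lowest located minimum, in electronic energy at ωB97M-V/def2-TZVP//B3LYP-D3(BJ)/def2-SVP in the gas phase.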